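`[CH:8]#[N+:7][CH2-:3].CS(=O)(=O)[C:4](C)=[CH2:5]>>CS(=O)(=O)[C@:4]1(C)[CH2:3][N:7]=[CH:8][CH2:5]1` and `[CH:8]#[N+:7][CH2-:3].C[C:4](C=O)=[CH2:5]>>C[C@:4]1(C=O)[CH2:3][N:7]=[CH:8][CH2:5]1`

The pair shown is made of two reactions of a single class: from left to right as drawn, a 1,3-dipolar cycloaddition of a nitrile ylide to an alkene each time.

The single change between the two structures is the group on C4: the methylsulfonyl member carries a methylsulfonyl group there, the formyl member a formyl group. The left-hand side of each reaction holds two molecules. One is the nitrile ylide, in which N7 is joined to C8 by a triple bond and to C3 by a single bond, with a positive formal charge on N7 and a negative one on C3. The other is an alkene with the double bond C5-C4: C5 is a terminal methylene carbon, and C4 bears a methyl group and the changed group. The right-hand side of each reaction holds one neutral molecule with a five-membered ring of four carbons and one nitrogen. Two bonds are new there: C8-C5 and C3-C4. C5-C4 drops to a single bond, and the triple bond between N7 and C8 is now a double bond. The formal charges are gone. The changed group stands directly on C4, an atom whose bonds change, on both sides: on the left-hand side on a carbon of the double bond, on the right-hand side on a ring carbon bonded to C3 and C5. The methylsulfonyl group is attached through its sulfur, the formyl group through its carbonyl carbon.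

Reactants and products keep the structures optimised at B3LYP-D3(BJ)/def2-SVP, at whichever level their energy is computed; lower means more negative or less positive, and a lower member is named only where the two differ by more than 1.0 kcal/mol; either member's reaction energy is a difference between the separate, relaxed molecules of the two sides: right-hand side less left-hand side; only the level changes; the reaction energies stay electronic and in the gas phase.

The methylsulfonyl member's reaction energy at B3LYP-D3(BJ)/def2-SVP amounts to -74.3 kcal/mol, the formyl member's to -65.7 kcal/mol; the difference comes to 8.6 kcal/mol, and the lower value belongs to the methylsulfonyl member.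

Taken at B3LYP-D3(BJ)/def2-TZVP, the reaction energy is -67.6 kcal/mol in the methylsulfonyl member's case and -61.2 kcal/mol in the formyl member's: a difference of 6.4 kcal/mol, and the methylsulfonyl member lies lower.

The formyl member's reaction energy less the methylsulfonyl member's equals the energy of an exchange on paper, in which the formyl member's reaction runs forwards and the methylsulfonyl member's backwards.

The shifts from B3LYP-D3(BJ)/def2-SVP to B3LYP-D3(BJ)/def2-TZVP are +6.7 kcal/mol (the methylsulfonyl member) and +4.5 kcal/mol (the formyl member); the difference between the two changes by 2.2 kcal/mol, from +8.6 kcal/mol to +6.4 kcal/mol.

For this class the count runs over 149 pairs, which draw on 176 reactions: signs aside, the median is 4.8 kcal/mol for a reaction energy's shift and 0.5 kcal/mol for a difference's change, and 0.9 kcal/mol bounds the change in eight pairs out of ten; ranking is possible at B3LYP-D3(BJ)/def2-SVP for 115 pairs: at B3LYP-D3(BJ)/def2-TZVP the ranking comes out the same in 104, opposite in none, too close to call in 11; that count includes this pair.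

On a further pair from this class, the difference at B3LYP-D3(BJ)/def2-SVP serves as the estimate at B3LYP-D3(BJ)/def2-TZVP, to within 0.9 kcal/mol eight times out of ten; in 104 of the 115 ranked pairs the lower member stays the same; the 0.5 kcal/mol of a difference compares with 4.8 kcal/mol for a reaction energy on its own: at least double; whether either level is right in itself, these counts do not say.

This pair: a change of 2.2 kcal/mol in the difference, outside the 0.9 kcal/mol that covers eight pairs in ten; at B3LYP-D3(BJ)/def2-SVP as at B3LYP-D3(BJ)/def2-TZVP, the lower reaction energy belongs to the methylsulfonyl member.

How often such an estimate holds was counted on some computed cases of the class; for further cases it may hold less often.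

With the geometries unchanged, a better level, ωB97M-V/def2-TZVP, gives reaction energies of -78.4 kcal/mol for the methylsulfonyl member and -72.7 kcal/mol for the formyl member.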